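Question: for the rearrangement `C[C:6](=O)[N:5](C)N[C:2](N)=[O:9]>>C[C:6](=O)[O:9][C:2]1(N)N[N:5]1C`, how high is the barrier, how long are the two forming bonds at the transition state, and where on the path does the saddle point sit?

The forecaster could see the two drawn structures, the list of bonds that change, the level of theory and the medium. It could see no energy, no length and no bond order from the calculation. The structures themselves say this. In `C[C:6](=O)[N:5](C)N[C:2](N)=[O:9]` the acetyl carbon C6 is bonded to the methyl-bearing nitrogen N5, and the carbonyl carbon C2 carries an amino group and the oxygen O9. In `C[C:6](=O)[O:9][C:2]1(N)N[N:5]1C` the acetyl group sits on O9, and C2, N5 and the nitrogen between them make a ring of three atoms. N5-C6 breaks. C6-O9 forms. N5-C2 forms and closes the small ring. The reacting atoms C2, O9, C6 and N5 make a ring of four atoms at the transition state.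

The forecaster reasoned that the product should lie well above the reactant in energy. It argued that the conjugation of both carbonyl groups would be given up for a saturated three-membered ring with two adjacent nitrogens. The forecaster judged the gain from the new ester linkage to be small against that cost. It also reasoned that both planar units would have to twist to let O9 reach C6 while N5 swings toward C2. From the high-lying product and this twisting the forecaster inferred a late saddle point, and it expected both forming bonds to be fairly short there. The forecaster thought that ring closure would trail the acyl transfer, so that the ring bond should be the longer of the two. For a neutral thermal rearrangement of this kind the forecaster expected a very high barrier, above that of ordinary acyl shifts.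

Now the calculation, geometry to begin with. The saddle point shows N5-C2 at 1.51 Å and C6-O9 at 1.78 Å and N5-C6 at 1.74 Å at the transition state. For how far each bond has come, bond orders are Wiberg bond orders in the IAO basis and charges are IAO charges, at B3LYP-D3(BJ)/def2-SVP. On that measure N5-C2 stands at 75% of its change in bond order at the transition state, and C6-O9 stands at 44% of its change in bond order. The guess that ring closure would trail the acyl transfer does not hold: N5-C2 is the shorter and further advanced of the two forming bonds. The breaking bond comes next: N5-C6 stands at 51% of its change in bond order. Over all of them, the three forming and breaking bonds have made 57% of their change in bond order on average.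

For the energies, barriers are counted from the minimum at the reactant end of the path; unless something else is named they are given in electronic energy, in the gas phase, at ωB97M-V/def2-TZVP//B3LYP-D3(BJ)/def2-SVP. The calculation gives a 66.3 kcal/mol barrier in electronic energy above the minimum at the reactant end of the path at ωB97M-V/def2-TZVP//B3LYP-D3(BJ)/def2-SVP in the gas phase. For the step as a whole it gives a reaction energy of 40.9 kcal/mol in electronic energy between the minima at the two ends of the path at ωB97M-V/def2-TZVP//B3LYP-D3(BJ)/def2-SVP in the gas phase.

The verdicts, item by item. On the barrier: the blind forecast of 58.0 kcal/mol for the barrier in electronic energy above the minimum at the reactant end of the path at ωB97M-V/def2-TZVP//B3LYP-D3(BJ)/def2-SVP in the gas phase came out 8.3 kcal/mol too low. On the ring bond: the blind forecast of 1.92 Å for N5-C2 at the transition state came out 0.41 Å too long. On the ester bond: the forecast of 1.78 Å for C6-O9 came out exactly right, which counts as a hit. On the place of the saddle point: the blind forecast that the transition state would be late does not hold: the saddle point is central.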